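In `CC[O:6][C@:9]1(CC2CCCC2)[N:5]=[N:7]1>>CC[O:6][C:9]CC1CCCC1.[N:5]#[N:7]` the bonds that have to break are C9-N5 and C9-N7. The step drawn here, read from left to right, is a loss of dinitrogen from a diazirine to a carbene. The reactant is a neutral three-membered ring of one carbon and two nitrogens: C9 is bonded to both N5 and N7, and N5 and N7 are joined by a double bond. Beyond the ring, C9 carries O6, the oxygen of an ethoxy group, and a methylene carbon that links it to a cyclopentane ring. C9 has four neighbours in the reactant and carries no hydrogen. Each nitrogen of the ring has two neighbours, C9 and the other nitrogen. The nitrogens leave as one molecule, dinitrogen, in which N5-N7 is drawn as a triple bond and each nitrogen has a single neighbour. In the carbene, C9 has two neighbours, O6 and the methylene carbon, and is drawn without a formal charge. All barriers rest on electronic energies from B3LYP-D3(BJ)/def2-SVP; a solvent model enters by single points alone, on the geometries optimised in the gas phase; every barrier is taken from the reactant at its lowest located minimum. From a conductor-like polarizable continuum model of acetonitrile to the SMD (solvation model based on density) continuum model of acetonitrile this step's barrier goes from 26.2 kcal/mol to 26.5 kcal/mol; the shift with the change of model is +0.3 kcal/mol. In the class as counted, 105 steps, the shift of the barrier has +0.6 kcal/mol as its median and +0.1 kcal/mol to +1.0 kcal/mol as the span of eight in ten; this step belongs to those counted and lies within that span. As for a further step of this class, add 0.6 kcal/mol to its barrier in the conductor-like model of acetonitrile to estimate the one in the SMD model of acetonitrile; the margin that goes with the estimate is 0.5 kcal/mol, the farthest that the span runs from its median; the margin is on the shift alone, not on how true either model is; at 0.5 kcal/mol the margin is over half of the median's 0.6 kcal/mol: the rule says which way the barrier shifts rather than how far. On the present step 26.2 kcal/mol plus 0.6 kcal/mol comes out at 26.8 kcal/mol; in the SMD model of acetonitrile the calculation finds 26.5 kcal/mol, a distance of 0.3 kcal/mol, inside the margin; the barrier in the conductor-like model of acetonitrile, left as it is, lies just as far from the value computed in the SMD model of acetonitrile, 0.3 kcal/mol.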